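What could the forecaster see? Only the drawn structures, the list of bonds that change, and the method that would be used. It saw no energy, no distance, no bond order. I start where it started.

The reactant is `FC(F)(F)[C:2]([CH2:3][CH2:6][CH:1]=[CH2:5])=[CH2:7]`. I read it slowly. C2 carries the trifluoromethyl group. C2 is doubly bonded to the methylene C7 and singly bonded to C3. C3 is joined to C6, C6 to C1, and C1 is doubly bonded to the terminal methylene C5. That makes a chain of six carbons with a double bond at each end. C6-C3 breaks. C5-C7 forms. In the drawing C1-C6 rises to a double bond and C3-C2 rises to a double bond. C5-C1 drops to a single bond and C2-C7 drops to a single bond. The product is `C=CCCC(=C)C(F)(F)F`. It is the same molecule again, with its atoms exchanged. The six reacting atoms form a ring at the transition state, and the shape given for it is boat.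

Now the forecast. The forecaster reasoned that identical ends should give a symmetric surface. It expected the transition state to sit midway for that reason, with the two partial bonds equal in length. The forecaster thought the boat arrangement would cost extra energy and would stretch the partial bonds. It expected the trifluoromethyl group on C2 to pull the barrier down slightly and to tighten the partial bonds slightly. The forecaster held that the fluorines would couple weakly to the six reacting electrons. From this it guessed one barrier, one common length for both partial bonds, and a position for the transition state.

I turn to the calculation, geometry before energy. The saddle point has C5-C7 at 2.17 Å and C6-C3 at 2.16 Å at the transition state. For scale, the same path shows a C6-C3 distance of 1.54 Å at the reactant end of the path and a C5-C7 distance of 1.54 Å at the product end of the path. The mode that carries the molecule over the top has a single imaginary frequency of 520i cm-1. I ask how that motion is shared between the two bonds: C5-C7 makes up 50% of the stretching of the two forming and breaking bonds in the imaginary mode.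

Next I want the electrons, and I need a convention: the charges are IAO charges and the bond orders are of Wiberg's kind, in the IAO basis, at B3LYP-D3(BJ)/def2-SVP. The calculation gives a bond order of 0.43 for C5-C7 at the transition state and a bond order of 0.43 for C6-C3. The four bonds of the two allyl parts come next. On the unsubstituted side the calculation gives a bond order of 1.46 for C1-C6 and a bond order of 1.46 for C5-C1. On the side that bears the trifluoromethyl group it gives a bond order of 1.42 for C3-C2 and a bond order of 1.43 for C2-C7. As a measure of progress, on average the two forming and breaking bonds stand at 50% of their change in bond order. The calculation also gives a synchronicity of 0.87 at the transition state, and along the path the bonds change in one stage.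

Now the energy. I fix the convention: barriers are counted from the reactant at its lowest located minimum; unless something else is named they are given in electronic energy, in the gas phase, at ωB97M-V/def2-TZVP//B3LYP-D3(BJ)/def2-SVP. The two sides are one and the same molecule, and the calculation gives a reaction energy of 0.0 kcal/mol in electronic energy between the separate, relaxed molecules of the two sides at ωB97M-V/def2-TZVP//B3LYP-D3(BJ)/def2-SVP in the gas phase. For the climb it gives a barrier of 44.1 kcal/mol in electronic energy above the reactant at its lowest located minimum at ωB97M-V/def2-TZVP//B3LYP-D3(BJ)/def2-SVP in the gas phase. How does the choice of functional and basis show on the same geometry? Here on this one geometry the barrier in electronic energy above the reactant at its lowest located minimum in the gas phase comes to 37.7 kcal/mol at B3LYP-D3(BJ)/def2-SVP, 37.4 kcal/mol at B3LYP-D3(BJ)/6-31G(d), 37.4 kcal/mol at B3LYP-D3(BJ)/def2-TZVP, 44.9 kcal/mol at ωB97X-D/def2-SVP and 44.1 kcal/mol at ωB97M-V/def2-TZVP. A continuum of acetonitrile is worth one look: going from the gas phase to the SMD (solvation model based on density) continuum model of acetonitrile at B3LYP-D3(BJ)/def2-SVP, in electronic energy, moves the barrier by 0.9 kcal/mol, which counts as about the same.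

I go through the guesses one at a time. On the place of the saddle point: the blind forecast that the transition state would be central holds: the transition state is central. On the new bond: the blind forecast of 2.12 Å for C5-C7 at the transition state came out 0.05 Å too short, which counts as a hit. On the old bond: the forecast of 2.12 Å for C6-C3 came out 0.04 Å too short, which counts as a hit. On the height: the blind forecast of 40.0 kcal/mol for the barrier in electronic energy above the reactant at its lowest located minimum at ωB97M-V/def2-TZVP//B3LYP-D3(BJ)/def2-SVP in the gas phase came out 4.1 kcal/mol too low.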